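Let me start with what is drawn. The dipole is `CC(C)[C:4]#[N+:5][O-:1]`, a nitrile oxide with an isopropyl group on C4. Its partners are `[CH2:6]=[C:8](C)OC` and `[CH2:6]=[C:8](C)F`. Each alkene has a methylene end, C6, and a carbon, C8, that bears a methyl group. One group differs, and it sits on C8: methoxy in one member, fluoro in the other. Now the bonds. C4-C8 forms and O1-C6 forms, so the reacting atoms close a ring of five atoms. C8-C6 drops to a single bond, and C4-N5 drops from a triple to a double bond. The varied group therefore stands directly on an atom that gains a bond. That is the place I will watch.

What would one expect from the structures alone? The forecaster reasoned that the methoxy group would push electron density toward C6. It thought C6 would then want C4 as its partner. The forecaster argued that C6 would be forced onto O1 here while C4 would attack C8. It judged this pairing electronically mismatched for the methoxy member. Fluorine was thought to be a much weaker donor with a milder effect on the alkene. The forecaster expected a smaller mismatch penalty for the fluoro member. The methoxy group should also take up more room next to the isopropyl group on C4. The forecaster expected the fluoro member to have the lower barrier, and it guessed a size for the gap.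

Barriers are counted from the separated molecules; unless something else is named they are given in electronic energy, in the gas phase, at ωB97M-V/def2-TZVP//B3LYP-D3(BJ)/def2-SVP. The blind forecast that the fluoro member would have the lower barrier holds: the barrier in electronic energy above the separated molecules at ωB97M-V/def2-TZVP//B3LYP-D3(BJ)/def2-SVP in the gas phase for the fluoro member, 19.1 kcal/mol, is lower than that for the methoxy member, 20.4 kcal/mol. On the size of the difference, the blind forecast of 2.0 kcal/mol for the gap by which the fluoro member would lie below the other, both barriers taken in electronic energy above the separated molecules at ωB97M-V/def2-TZVP//B3LYP-D3(BJ)/def2-SVP in the gas phase, came out 0.7 kcal/mol too large, which counts as a hit. With methoxy on C8, the barrier in electronic energy above the separated molecules at ωB97M-V/def2-TZVP//B3LYP-D3(BJ)/def2-SVP in the gas phase of the methoxy member lies 1.3 kcal/mol above that of the fluoro member.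

I go to the transition states now. The atom to ask about is C8, the carrier of the change. The bond orders are of Wiberg's kind, in the IAO basis and the charges are IAO charges, at B3LYP-D3(BJ)/def2-SVP. At that atom, the charge on C8 at the transition state of the methoxy member, 0.19 e, is more negative than that at the transition state of the fluoro member, 0.26 e. Next I take the two new bonds, C4-C8 and O1-C6, then the charges on C4, O1 and C6. The two members are about the same in the mean share of their change in bond order that the two forming bonds have made, the charge on C4, the charge on O1, the charge on C6 and the synchronicity, all at the transition state. Where on the path does each saddle point sit? The transition state is early in both members.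

Where does each step end? The products are `CO[C@]1(C)CON=C1C(C)C` and `CC(C)C1=NOC[C@]1(C)F`, each with a five-membered ring. The reaction energy in electronic energy between the separate, relaxed molecules of the two sides at ωB97M-V/def2-TZVP//B3LYP-D3(BJ)/def2-SVP in the gas phase for the methoxy member, -41.9 kcal/mol, is higher than that for the fluoro member, -45.4 kcal/mol. I put the two barriers beside each other once more. The barrier in electronic energy above the separated molecules at B3LYP-D3(BJ)/def2-SVP in the gas phase for the methoxy member, 15.3 kcal/mol, is higher than that for the fluoro member, 14.2 kcal/mol.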